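Question: for the step `N#CC[C:6]1=[CH:5][C:7](=O)[C@@H:9]1F>>N#CC/[C:6]([CH:5]=[C:7]=O)=[CH:9]\F`, how high is the barrier, how long is the breaking bond at the transition state, and what kind of transition state is it?

The forecaster could see the structures, the bonds that change, the level and the medium; it could see no number of the calculation. In `N#CC[C:6]1=[CH:5][C:7](=O)[C@@H:9]1F` the ring has four atoms, C6, C5, C7 and C9. C7 carries the carbonyl oxygen, C9 carries the fluorine and C6 carries the cyanomethyl group. Going to `N#CC/[C:6]([CH:5]=[C:7]=O)=[CH:9]\F`, C7-C9 breaks, C7-C5 and C6-C9 each rise to a double bond, and C5-C6 drops to a single bond. The step drawn here, read from left to right, is an electrocyclic ring opening of a cyclobutenone to a vinylketene.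

The forecaster reasoned that opening the four-membered ring and gaining a conjugated vinylketene would compensate for the lost carbon-carbon bond. Fluorine on C9 should turn outward, and the forecaster mistakenly judged that motion electronically less comfortable for a lone-pair bearing substituent, which in fact prefers to turn outward. On that mistaken premise, the barrier should sit somewhat above that of an unsubstituted case. The forecaster assumed that the cyanomethyl group would be mainly a spectator. The forecaster pictured C7-C9 at the transition state as stretched but still partly bonded. It reasoned that the reaction would release energy, so the transition state should come before the midpoint of bond cleavage. The forecaster concluded that the transition state would be early.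

Now the calculation. The level is ωB97M-V/def2-TZVP//B3LYP-D3(BJ)/def2-SVP in the gas phase and the energies are given in electronic energy with zero-point energy, unless something else is named; a barrier is counted from the minimum at the reactant end of the path. Between the two ends of the path it gives a reaction energy in electronic energy with zero-point energy between the minima at the two ends of the path at ωB97M-V/def2-TZVP//B3LYP-D3(BJ)/def2-SVP in the gas phase that comes to -2.2 kcal/mol. The transition state has a single imaginary frequency of 553i cm-1. The climb to it is a barrier in electronic energy with zero-point energy above the minimum at the reactant end of the path at ωB97M-V/def2-TZVP//B3LYP-D3(BJ)/def2-SVP in the gas phase that comes to 23.9 kcal/mol. The blind forecast of 29.0 kcal/mol for the barrier in electronic energy with zero-point energy above the minimum at the reactant end of the path at ωB97M-V/def2-TZVP//B3LYP-D3(BJ)/def2-SVP in the gas phase lies 5.1 kcal/mol over the calculated value.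

Next comes the breaking bond. The optimised structures have C7-C9 at 1.57 Å at the reactant end of the path and C7-C9 at 2.09 Å at the transition state. The forecast of 2.10 Å for C7-C9 is 0.01 Å longer than the calculated value and counts as a hit.

That leaves the character of the transition state. Charges are IAO charges and bond orders are Wiberg bond orders in the IAO basis, at B3LYP-D3(BJ)/def2-SVP. The carbonyl carbon carries a charge of 0.36 e on C7 at the reactant end of the path and then a charge of 0.38 e on C7 at the transition state. The fluorine-bearing carbon carries a charge of 0.12 e on C9 at the reactant end of the path and then a charge of 0.05 e on C9 at the transition state. Of the bonds that give way, the one that breaks and the one that ends single have a C7-C9 bond order of 0.41 and a C5-C6 bond order of 1.40. The two that end as double bonds have a C7-C5 bond order of 1.33 and a C6-C9 bond order of 1.30. C7-C9 stands at 56% of its change in bond order. The blind forecast that the transition state would be early does not hold: this is a central transition state.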